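Look at the drawing before trusting anything else: `c1c(c(-n2cccc2C(=O)[C:3](=O)[O-:9])ccc1)F.C[CH2:2][Br:5]>>n1(c(ccc1)C([C:3](=O)[O:9][CH2:2]C)=O)-c1ccccc1F.[Br-:5]`. In the substrate, O9 is one of the two oxygens of a carboxylate on C3 and carries the formal negative charge. C3 is bonded to a ketone carbonyl carbon, and that carbon stands on a pyrrole ring whose nitrogen bears a phenyl ring, with fluorine on the ring carbon next to the one bonded to that nitrogen. In the bromoethane, C2 carries Br5, a methyl group and two hydrogens. O9-C2 forms and C2-Br5 breaks. As drawn, the products are an ethyl ester and bromide. The drawing shows a substitution of halide by a carboxylate.

The drawing leaves the geometry of the saddle point open: what are the distances there? A length needs a reference. The bromoethane supplies one, and the computation finds a C2-Br5 separation of 1.98 Å in the path's first minimum. The ester supplies the other, with O9-C2 at 1.47 Å at the end of the path. What do the same bonds measure at the saddle point? The optimised structure shows lengths of 2.07 Å for O9-C2 and 2.46 Å for C2-Br5 in the transition state. Does Br5 stand opposite O9 across C2? The geometry places O9-C2-Br5 at 168° at the saddle.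

A sceptic asks for a second measure of each bond. As for that measure, bond orders (Wiberg) and charges are from GFN2-xTB. The saddle point carries an O9-C2 bond order of 0.30 at the saddle beside a C2-Br5 bond order of 0.53. O9 is bonded to C3 as well, so what of that bond? The computed structure has a C3-O9 bond order of 1.41. And which partner gives electrons? The substrate has given up charge at the transition state, and the bromoethane has taken up charge at the saddle point.

One question remains: how large is the barrier? The coordinates and energies were taken from a neural network potential, OrbMol v2. As a convention, the measure is gas-phase electronic energy, from the complex of the two partners, where nothing else is named. The step has a barrier that comes to 15.0 kcal/mol. The barrier rests on a single initial conformer. The potential stands in for ωB97M-V/def2-TZVPD.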